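`C[CH:7]=[C:8]=O.C[Si](C)(C)OC[CH:9]=[O:4]>>C[Si](C)(C)OC[C@@H:9]1[C@H:7](C)[C:8](=O)[O:4]1`

`O=[C:8]=[CH:7]F.C[Si](C)(C)OC[CH:9]=[O:4]>>C[Si](C)(C)OC[C@H:9]1[C@@H:7](F)[C:8](=O)[O:4]1`

The two reactions drawn here belong to one class: read from left to right, each is a [2+2] cycloaddition of a ketene with a carbonyl compound to a beta-lactone.

Both the methyl member and the fluoro member start from the same aldehyde, `C[Si](C)(C)OC[CH:9]=[O:4]`: a two-carbon aldehyde whose carbon next to the carbonyl carries the oxygen of a trimethylsilyl ether. Its carbonyl carbon is C9 and its carbonyl oxygen is O4. The partner in each reaction is a ketene, with C7 doubly bonded to C8 and C8 doubly bonded to its own oxygen. C7 also carries one hydrogen. The bond changes are the same in both reactions: C7-C9 forms, C8-O4 forms, C7-C8 drops to a single bond, and C9-O4 drops to a single bond. Every atom of the two starting molecules ends up in the product.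

One group is changed, and it stands on C7. The methyl member has a methyl group there, in the ketene `C[CH:7]=[C:8]=O`; the fluoro member has a fluorine atom, in the ketene `O=[C:8]=[CH:7]F`. C7 gains a bond in the reaction, so the changed group sits directly on a reacting atom.

Each product is a beta-lactone, a four-membered ring of three carbons and one oxygen. The methyl member gives `C[C@@H:7]1[C:8](=O)[O:4][C@@H:9]1CO[Si](C)(C)C` and the fluoro member gives `C[Si](C)(C)OC[C@@H:9]1[O:4][C:8](=O)[C@@H:7]1F`. In both, C8 is the lactone carbonyl carbon, C7 keeps the changed group, and C9 carries the silyl ether side chain.

The geometries come from B3LYP-D3(BJ)/def2-SVP for both kinds of energy, the harmonic frequencies from the same level; which barrier is the lower is said only for gaps over 1.0 kcal/mol; the zero of both barriers is the separated molecules; the level B3LYP-D3(BJ)/def2-SVP and the gas phase hold for every barrier here; the free energies are for 298.15 K, each molecule taken as an ideal gas at 1 atm; at the saddle point the two molecules move as one: of two molecules' translation and rotation only one molecule's is left, and the free energy counts that loss where the electronic energy does not.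

In electronic energy one finds a barrier of 17.4 kcal/mol for the methyl member and of 4.7 kcal/mol for the fluoro member: the two lie 12.7 kcal/mol apart, and the fluoro member has the lower barrier.

In free energy the calculation gives 33.0 kcal/mol for the methyl member and 20.6 kcal/mol for the fluoro member: the fluoro member has the lower one, by 12.4 kcal/mol.

Between electronic energy and free energy the two barriers move by +15.6 kcal/mol (the methyl member) and +15.9 kcal/mol (the fluoro member): the gap (the fluoro member's barrier less the methyl member's) goes from -12.7 kcal/mol to -12.4 kcal/mol and so moves by 0.3 kcal/mol.

Among 461 counted pairs that 357 reactions of the class form, the same change of the kind of energy moves a barrier by 14.1 kcal/mol in the median and a pair's gap by 0.3 kcal/mol, sizes without sign; eight of ten gaps move by 0.8 kcal/mol or less; among the 338 pairs with a called gap in electronic energy the order is the same in free energy for 325, the other way round for none and too close to call for 13; this pair is among those counted.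

When a further pair of the class is taken up, what the gap is in electronic energy serves as the estimate in free energy, and 0.8 kcal/mol is what eight of ten keep within; the barriers themselves move at least twice as far: 14.1 kcal/mol in the median against 0.3 kcal/mol; how true the harmonic treatment is lies outside these numbers.

Here the gap moves by 0.3 kcal/mol and so lies within the 0.8 kcal/mol that eight of ten keep; the fluoro member has the lower barrier in electronic energy and in free energy alike: the order holds.

How often such an estimate holds was counted on some computed cases of the class; for further cases it may hold less often.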